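What happens to the atoms in this step, and how should I read its barrier?

The step as drawn is `CCC[C:5]1=[CH:3][O:2][C:4]1(C)C>>CCC[C:5]([CH:3]=[O:2])=[C:4](C)C`. As drawn, from left to right, this step is a four-electron ring opening of a 2H-oxete. Start with the groups on the reacting atoms. C4 carries two methyl groups, C5 carries a propyl group, and C3 carries one hydrogen. The reactant is a four-membered ring of O2, C3, C5 and C4, with a double bond between C3 and C5 and the oxygen bridging C3 and C4. Now the changes between those atoms. O2-C4 breaks, which opens the ring. C3-C5 drops to a single bond. O2-C3 rises to a double bond, and C3 becomes an aldehyde carbon. C5-C4 rises to a double bond. The product, `CCC[C:5]([CH:3]=[O:2])=[C:4](C)C`, is an open-chain aldehyde in which C5 links the aldehyde group to the new carbon-carbon double bond.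

The zero of every barrier is the reactant at its lowest located minimum; a solvent model enters by single points alone, on the geometries optimised in the gas phase; one level serves throughout, B3LYP-D3(BJ)/def2-SVP, and the energies are electronic. This step's barrier stands at 23.7 kcal/mol in a conductor-like polarizable continuum model of acetonitrile and at 24.1 kcal/mol in the SMD (solvation model based on density) continuum model of acetonitrile; that makes a shift of +0.4 kcal/mol. Looking at all 318 counted steps of this class, the shift of the barrier has +0.3 kcal/mol as its median and +0.1 kcal/mol to +0.5 kcal/mol as the span of eight in ten; this step belongs to those counted and lies within that span. Where a further step of this class comes in, add 0.3 kcal/mol to its barrier in the conductor-like model of acetonitrile to estimate the one in the SMD model of acetonitrile; the margin on that is 0.2 kcal/mol (so far does the span reach from its median); the margin is as wide as the shift scatters in the class and says nothing of a model's accuracy; the margin of this class is larger than half of its median shift (0.2 kcal/mol against 0.3 kcal/mol): in eight of ten counted steps the barrier shifts the same way, by +0.1 kcal/mol at one end and +0.5 kcal/mol at the other. Worked through for this step, 23.7 kcal/mol plus 0.3 kcal/mol equals 24.0 kcal/mol; the barrier computed in the SMD model of acetonitrile is 24.1 kcal/mol, so that 0.1 kcal/mol lies between the two, inside the margin; with nothing added the gap would be 0.4 kcal/mol.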